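How far along its path does the saddle point of this step lie, and where does that place the step among the others of its class?

At the reactant end of the path, before any bond has started to change, the whole change stands in the labelled reaction `CC[C@@:4]1(CC(=O)OC)[CH2:5][C:2](=O)[O:9]1>>CC[C:4](CC(=O)OC)=[CH2:5].O=[C:2]=[O:9]`. The step drawn here, read from left to right, is a loss of carbon dioxide from a beta-lactone ([2+2] cycloreversion to an alkene).

The reactant is the beta-lactone `CC[C@@:4]1(CC(=O)OC)[CH2:5][C:2](=O)[O:9]1`. Its four-membered ring runs from C4 through C5 and C2 to O9 and back to C4. C2 is the carbonyl carbon of the lactone: it is bonded to C5 and to O9 inside the ring, and it carries a doubly bonded oxygen outside the ring. O9 is the ring oxygen, bonded to C2 on one side and to C4 on the other. C5 is a ring methylene, with two hydrogens beside its bonds to C4 and C2. C4 is the substituted ring carbon and, as drawn, a stereocentre. It has four different neighbours: O9, C5, an ethyl group, and a methylene group that leads on to a methyl ester group. The ester carbonyl carbon is therefore one carbon away from C4, and the ester group stands outside the ring.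

The products are two molecules: the alkene `[CH2:5]=[C:4](CC)CC(=O)OC` and carbon dioxide, `O=[C:2]=[O:9]`. Two bonds break, C5-C2 and C4-O9. Both are single bonds of the ring, and they share no atom. The other two ring bonds stay in place and change their order. C5-C4 rises to a double bond, which gives the alkene. O9-C2 rises to a double bond, which gives C2 two doubly bonded oxygens, and that is the carbon dioxide. In the alkene, C5 is a terminal methylene end with its two hydrogens. C4 is now a doubly bonded carbon that carries the ethyl group and the methylene group with the ester, and the stereocentre of the reactant is gone. The ethyl group and the ester group come through the step with their own bonds as drawn in the reactant.

At B3LYP-D3(BJ)/def2-SVP in the gas phase: electronic energies, counted from the minimum at the reactant end of the path; a bond's progress is the share made of its change in Wiberg bond order between the path's two ends. The step has a barrier of 34.6 kcal/mol and a reaction energy of -12.4 kcal/mol. The saddle point has C5-C2 at 1.75 Å (bond order 0.60) and C4-O9 at 2.22 Å (bond order 0.16). On the mean the two breaking bonds have come 59% of their way at the saddle point; the 142 steps of its class computed alike show a median of 59%, eight of ten between 57% and 60%: this step lies at that median. Up to a reaction energy of -14.7 kcal/mol, their median, these steps make up the more downhill half, with saddle points at a median of 59%; the other half at 59%: in this class the two halves do not part clearly; this step is of the less downhill half. Three classes computed alike, in the order of their median reaction energies, each with that median and with the median of how far the bonds have come at its saddle points: a diimide reduction of an alkyne, 67 steps: -89.5 kcal/mol, 15%; this step's class, 142 steps: -14.7 kcal/mol, 59%; a loss of dihydrogen from a cyclohexa-1,4-diene to an arene, 45 steps: -3.4 kcal/mol, 47%. In 0 of every 100 steps of this step's class the bond that stands in C5-C2's place is further along at the saddle point than the one in C4-O9's, in 98 the other way round; in 2 the two are level or no call can be made; in this step C4-O9 is the further along.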